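Bonds to make and break, by atom label, come straight off the drawing: `C[C:6]#[N+:8][CH-:1]/[C:4](C1CCCC1)=[N:7]/C>>C[c:6]1[n:8][cH:1][c:4](C2CCCC2)[n:7]1C`. As drawn, from left to right, this step is a ring closure of a C-imidoyl nitrile ylide to an imidazole. C6-N7 is the one new bond, and no bond between labelled atoms is lost outright. On the left stands an open-chain molecule, neutral overall, with two separated formal charges: plus on N8 and minus on C1. C6 carries a methyl group and is triple-bonded to N8. C1 bears one hydrogen along with its formal minus. C4 bears the cyclopentyl group and is double-bonded to N7, the imine nitrogen, which carries a methyl group of its own. C6 and N7 are the two ends of the chain, so C6-N7 closes a ring. On the right stands an imidazole, a five-membered ring with two nitrogens and no formal charges anywhere. Three drawn bonds change with the ring closure. C6-N8 drops to a double bond. C1-C4 rises to a double bond. C4-N7 drops to a single bond. In the product, C6 lies between the two nitrogens, N7 is the ring nitrogen with the methyl group, and N8 carries no substituent. Everything here is at B3LYP-D3(BJ)/def2-SVP in the gas phase, the geometries and harmonic frequencies too; both reaction energies are taken between the reactant and the product, each at its lowest located minimum, the reactant side's energy being taken off the product side's; in this class one molecule becomes another. The correction of this step is +3.2 kcal/mol: its reaction energy is -63.3 kcal/mol in electronic energy and -60.1 kcal/mol with zero-point energy. The correction is a change in zero-point energy, the energy that every vibration keeps even at absolute zero: as many molecules leave as entered, and what changes is how stiff the vibrations are. Over 14,077 computed steps of every class in which one molecule becomes another (up to 26 non-hydrogen atoms), the correction has a median of 0.0 kcal/mol, and four in five lie between -0.9 kcal/mol and +1.8 kcal/mol; a step of an unknown class can go by its electronic reaction energy alone, give or take 1.8 kcal/mol. In this one class 43 steps are counted: median correction +3.0 kcal/mol, four fifths of them between +2.7 kcal/mol and +3.3 kcal/mol; the step told here stands inside that range. With the class known, add 3.0 kcal/mol to a further step's electronic reaction energy to get the one with zero-point energy, with a margin of 0.3 kcal/mol, that range's farthest reach from its median; such a margin covers the correction alone and says nothing of how accurate either reaction energy is. This step by the coarser rule: -63.3 kcal/mol unchanged, against -60.1 kcal/mol from the calculation, a gap of 3.2 kcal/mol, outside that rule's margin of 1.8 kcal/mol. The class's rule yields -63.3 kcal/mol plus 3.0 kcal/mol, that is -60.3 kcal/mol, and leaves 0.2 kcal/mol to the computed -60.1 kcal/mol: inside the class's margin of 0.3 kcal/mol; the nearer estimate is the class's.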